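On seeing `c1cccc(NC([CH2:9]N2C(/C(SC2=O)=C/c2ccco2)=O)=O)c1.c1c2c(C([N:6]([O:2])C2=O)=O)ccc1>>N(C([CH:9]N1C(S/C(=C\c2occc2)C1=O)=O)=O)c1ccccc1.C1([N:6]([OH:2])C(=O)c2c1cccc2)=O`, the forecaster thought that the oxygen radical at O2 would take H9 from the methylene carbon C9, leaving a neutral hydroxy imide and a carbon radical.

As drawn, the step is a hydrogen atom transfer to the phthalimide N-oxyl radical.

In the substrate, C9 carries H9 and is bonded to the ring nitrogen and to the amide carbonyl carbon, and the amide nitrogen bears a phenyl ring. In the phthalimide oxyl, O2 is bonded to N6, and N6 to two carbonyl carbons. Between the two sides of the drawing, H9-O2 forms and C9-H9 breaks.

The forecaster reasoned that the new bond to oxygen would be only moderately strong, since the oxyl radical should be fairly stabilised. It judged this radical to be much milder than an alkoxyl radical. The forecaster expected the radical at C9 to gain delocalisation into the amide carbonyl and some donation from the nitrogen lone pair. It thought that lone pair would be a weakened donor, tied up by the two ring carbonyls. It argued that the polar match would be poor, with an electrophilic oxygen radical attacking a carbon flanked by electron-withdrawing groups. The forecaster assumed that contacts through the anilide hydrogen and the phthalimide ring would hold the two partners, and that some of that binding would be lost in the near-linear carbon-hydrogen-oxygen arrangement. That loss should push the barrier up slightly. From these points the forecaster inferred one figure for the barrier.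

For the lengths, the forecaster pictured both partial bonds stretched at the saddle point. It reasoned that a carbon-hydrogen bond would be intrinsically longer than an oxygen-hydrogen bond, so H9 should lie closer to O2 than to C9.

Now to the calculation. The structures and energies are those of OrbMol v2, which is a neural network potential. The potential stands in for ωB97M-V/def2-TZVPD. A small network trained on like steps at the potential's target DFT level corrected each electronic energy. The measure is gas-phase electronic energy, from the complex of the two partners.

This step carries a 30.2 kcal/mol barrier. The blind guess of 14.0 kcal/mol for the barrier was 16.2 kcal/mol too low. The two sides of the step differ by an energy of reaction of 10.7 kcal/mol, from start to end of the path, where the products lie together as one complex. One arrangement and conformer of the partners was followed, and a lower one may exist.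

Around O2 the computation finds an N6-O2 length of 1.25 Å at the path's reactant end, N6-O2 at 1.33 Å in the transition structure and N6-O2 at 1.37 Å at the end of the path.

On the carbon side, the reactant has C9-H9 of length 1.09 Å at the path's reactant end, and the transition state shows C9-H9 measuring 1.38 Å at the saddle. The guess of 1.31 Å for C9-H9 lay 0.07 Å too short.

On the oxygen side, the product has H9-O2 at 0.97 Å at the end of the path, and the transition state shows H9-O2 of length 1.17 Å in the transition structure. The guess of 1.19 Å for H9-O2 came out 0.02 Å too long. The electronic energies include no zero-point energy, while a hydrogen moves in this step. Not drawn is a hydrogen bond at the end, from the former H9 to a carbonyl oxygen (three bonds from C9).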